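`C[C:9](C)([S@@+:7](c1cc(F)cc(F)c1)[CH2-:5])[CH3:4]`

Student: What are the two sides of this sulfonium ylide step made of, and what does the calculation make of them?

Tutor: Start with the groups at the reacting atoms: the sulfonium sulfur S7 carries a tert-butyl group and a difluorophenyl ring, and the negatively charged methylene end C5 is bonded to it, as the drawing has it: `C[C:9](C)([S@@+:7](c1cc(F)cc(F)c1)[CH2-:5])[CH3:4]>>Fc1cc(F)cc([S:7][CH3:5])c1.C[C:9](C)=[CH2:4]`. As drawn, from left to right, this step is an alpha',beta elimination of a free sulfonium ylide over five centres, the ylide carbon taking the beta hydrogen, giving an alkene and a sulfide.

The left side is one neutral molecule with two formal charges, a plus on S7 and a minus on C5. S7 is drawn with a defined configuration. C9 is the central carbon of the tert-butyl group, the atom bonded to S7. C4 is one of the methyl carbons on C9, and H4 is one of its three hydrogens. The two fluorines stand meta to S7 on the ring.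

The right side holds two neutral molecules: the methyl sulfide of the difluorophenyl ring and isobutene. H4-C5 is the new bond, and it turns C5 into a methyl carbon. H4-C4 breaks. C9-S7 breaks, which parts the tert-butyl carbons from the sulfur. C4-C9 rises to a double bond, and C4 becomes the methylene end of isobutene. The formal charges on S7 and C5 are gone on this side, and S7 has no defined configuration in the sulfide.

Both reaction energies are taken between the separate, relaxed molecules of the two sides, the reactant side's energy being taken off the product side's; geometries, harmonic frequencies and energies are all computed at B3LYP-D3(BJ)/def2-SVP in the gas phase; in this class one molecule becomes two; free energies are for ideal gases at 298.15 K, each species at 1 atm. The electronic reaction energy of this step, -33.6 kcal/mol, becomes -47.2 kcal/mol in free energy: the correction amounts to -13.6 kcal/mol. The entropy term alone comes to -12.8 kcal/mol: two molecules move and turn freely where one did, and what was vibration is now free motion; the remaining -0.8 kcal/mol of the correction comes from zero-point energy and thermal enthalpy. Across all classes, over 8,144 computed steps in which one molecule becomes two (none larger than 24 non-hydrogen atoms), around a median of -15.1 kcal/mol, four in five of the corrections lie from -17.1 kcal/mol to -13.3 kcal/mol; so a step of no known class is estimated by its electronic reaction energy less 15.1 kcal/mol, with 2.0 kcal/mol as the margin. The margin is too narrow for some kinds of splitting, though, which take off about 18 kcal/mol. For the 50 steps counted in this class alone the correction has a median of -12.9 kcal/mol and spans -13.6 kcal/mol to -11.8 kcal/mol in four cases of five; this step's own correction lies at the lower end of that range. The class's rule gives a further step's reaction energy in free energy as its electronic reaction energy less 12.9 kcal/mol, give or take 1.1 kcal/mol (how far that range reaches from its median); such a margin covers the correction alone and says nothing of how accurate either reaction energy is. On this step the coarser rule gives -48.7 kcal/mol against -47.2 kcal/mol computed: 1.5 kcal/mol apart, inside the coarser rule's margin of 2.0 kcal/mol. With the class known, -33.6 kcal/mol less 12.9 kcal/mol comes to -46.5 kcal/mol, which leaves 0.7 kcal/mol to the computed -47.2 kcal/mol, inside the class's margin of 1.1 kcal/mol; the nearer estimate is the class's.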